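`COC(=O)[c:7]1[n:1][n:6][cH:2][n:11][n:3]1.COC[C:5]#[CH:9]`

As drawn, a methyl ester group sits on C7 of the ring and a hydrogen on C2, while the alkyne carries a methoxymethyl group on C5 and a hydrogen on C9: `COC(=O)[c:7]1[n:1][n:6][cH:2][n:11][n:3]1.COC[C:5]#[CH:9]>>COC[C:5]1=[CH:9][C@@H:2]2[N:6]=[N:1][C@@:7]1(C(=O)OC)[N:3]=[N:11]2`. The step drawn here, read from left to right, is a Diels-Alder reaction of an azine with an alkyne. The azine is a six-membered ring of four nitrogen atoms and two carbon atoms, and its two carbons, C7 and C2, share no bond. The other reactant is both a terminal alkyne and an ether, with one methylene carbon between C5 and the oxygen. The product is a single molecule made from one molecule of each reactant. Two bonds form, C7-C5 and C2-C9: the first joins the ester-bearing ring carbon to the substituted alkyne carbon, the second joins the hydrogen-bearing ring carbon to the terminal alkyne carbon. C5-C9 is a triple bond in the alkyne and a double bond in the product. In the product, N1-N6 and N3-N11 are drawn as double bonds, and C7-N1, C7-N3, N6-C2 and N11-C2 as single bonds. C2 and C7 are joined by three bridges of two atoms each: C5-C9, N1-N6 and N3-N11. C7 bears N1, N3, C5 and the carbonyl carbon of the ester, and C2 bears N6, N11, C9 and its hydrogen. By reaction energy is meant the difference between the separate, relaxed molecules of the two sides; all energies are electronic energies in the gas phase; one set of geometries, optimised at B3LYP-D3(BJ)/def2-SVP, serves both levels. For this step the calculation gives a reaction energy of -36.5 kcal/mol at B3LYP/def2-SVP and of -47.6 kcal/mol at B3LYP-D3(BJ)/def2-SVP; the shift is -11.1 kcal/mol. Over 182 counted steps of this class, shifts run from -11.0 kcal/mol to -6.9 kcal/mol in eight cases of ten, with a median of -8.8 kcal/mol; this step, one of those counted, lies under that span. For a further step of this class, take 8.8 kcal/mol off the value at B3LYP/def2-SVP, and the result estimates that step's reaction energy at B3LYP-D3(BJ)/def2-SVP, give or take 2.2 kcal/mol, that span's farthest reach from its median; it is the shift's spread that the margin measures: how near either level comes to the true value is another matter. Worked on this step, -36.5 kcal/mol less 8.8 kcal/mol makes -45.3 kcal/mol; at B3LYP-D3(BJ)/def2-SVP the calculation gives -47.6 kcal/mol; the difference, 2.3 kcal/mol, is outside the margin; without the median shift the two values lie 11.1 kcal/mol apart.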